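The step as drawn is `COc1cc[n:5]cc1.CC[C@H:1](C)[Cl:8]>>CC[C@@H:1](C)[n+:5]1ccc(OC)cc1.[Cl-:8]`. On one side stands N5, the nitrogen of a six-membered ring, with a methoxy group on the ring carbon opposite it and hydrogen alone on the two ring carbons next to it. On the other side stands C1, a carbon that bears Cl8, a methyl group, an ethyl group and one hydrogen.

Across the arrow, N5-C1 forms and C1-Cl8 breaks. N5 ends with a formal positive charge, Cl8 leaves as a chloride anion, and the handedness at C1 is drawn inverted. The step drawn here, read from left to right, is a Menshutkin-type alkylation of an azine at nitrogen by an alkyl halide.

What is open? How high is the saddle point that links the two sides, and on what does that height depend? A barrier is a difference between two energies, so the answer needs a stated convention. Barriers are counted from the separated molecules; unless something else is named they are given in electronic energy, in a conductor-like polarizable continuum model of acetonitrile, at ωB97M-V/def2-TZVP//B3LYP-D3(BJ)/ma-def2-SVP (with p functions on hydrogen); the geometries were optimised in that medium too. On that convention the step has a barrier of 19.3 kcal/mol in electronic energy above the separated molecules at ωB97M-V/def2-TZVP//B3LYP-D3(BJ)/ma-def2-SVP (with p functions on hydrogen) in a conductor-like polarizable continuum model of acetonitrile.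

Does the count have to start at the separated molecules? The two partners, once they meet, form a complex, and that complex is a starting point of its own. The same saddle point, reckoned from there, has a barrier of 23.9 kcal/mol in electronic energy above the complex of the two partners at ωB97M-V/def2-TZVP//B3LYP-D3(BJ)/ma-def2-SVP (with p functions on hydrogen) in a conductor-like polarizable continuum model of acetonitrile.

How far apart do the two zeros lie? Counted from the complex of the two partners the barrier in electronic energy at B3LYP-D3(BJ)/ma-def2-SVP (with p functions on hydrogen) in a conductor-like polarizable continuum model of acetonitrile is 5.6 kcal/mol higher than counted from the separated molecules. Keep basis-set superposition in mind: with a double-zeta basis, partners that sit close use each other's basis functions, so the complex and the saddle point both come out a few kcal/mol too low relative to the separated molecules.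

Now the method itself. What becomes of the barrier when the structures stay as they are and the energy alone is taken from another level? Keeping the structures of the saddle point and of the minima on both sides as B3LYP-D3(BJ)/ma-def2-SVP (with p functions on hydrogen) gave them, the barrier in electronic energy above the separated molecules in a conductor-like polarizable continuum model of acetonitrile is 11.5 kcal/mol at B3LYP-D3(BJ)/ma-def2-SVP (with p functions on hydrogen), 20.8 kcal/mol at M06-2X/def2-TZVP, 18.8 kcal/mol at PBE0-D3(BJ)/def2-TZVP and 19.3 kcal/mol at ωB97M-V/def2-TZVP.

Where does the step lead? The path has a -16.7 kcal/mol reaction energy in electronic energy between the minima at the two ends of the path at ωB97M-V/def2-TZVP//B3LYP-D3(BJ)/ma-def2-SVP (with p functions on hydrogen) in a conductor-like polarizable continuum model of acetonitrile. It also has a -24.0 kcal/mol reaction energy in electronic energy between the minima at the two ends of the path at B3LYP-D3(BJ)/ma-def2-SVP (with p functions on hydrogen) in a conductor-like polarizable continuum model of acetonitrile.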